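The reaction `O=c1o[cH:7][cH:4][cH:9][cH:2]1.Cc1ccc([CH:1]=[CH2:6])cc1>>Cc1ccc([C@H:1]2[C@@H:2]3C(=O)O[C@@H:7]([CH:4]=[CH:9]3)[CH2:6]2)cc1` has to make two bonds, C2-C1 and C7-C6, and as drawn it breaks none. C2 and C7 belong to the ring of `O=c1[cH:2][cH:9][cH:4][cH:7]o1`, with C2 beside the carbonyl carbon and C7 beside the ring oxygen, while C1 and C6 are the two carbons of the double bond in `[CH2:6]=[CH:1]c1ccc(C)cc1`. Within the ring, C9-C4 rises to a double bond, and C2-C9 and C4-C7 each drops to a single bond, as does C1-C6 in the other partner.

The second member, `O=c1o[cH:7][cH:4][cH:9][cH:2]1.Br[CH:1]=[CH2:6]>>O=C1O[C@@H:7]2[CH:4]=[CH:9][C@H:2]1[C@@H:1](Br)[CH2:6]2`, differs in one group: the 4-methylphenyl group on C1 gives way to the bromo group. C1 is itself a reacting atom, one that gains a bond, and C6 stands next to it and carries only hydrogens. Two questions are open. What does this exchange on C1 do to the barrier? And how do the two forming bonds stand at each transition state?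

The level is ωB97M-V/def2-TZVP//B3LYP-D3(BJ)/def2-SVP in the gas phase, the energies are given in electronic energy and a barrier is counted from the separated molecules, unless something else is named. The calculation finds that from the 4-methylphenyl member to the bromo member the barrier in electronic energy above the separated molecules at ωB97M-V/def2-TZVP//B3LYP-D3(BJ)/def2-SVP in the gas phase goes up by 3.2 kcal/mol, from 18.0 kcal/mol to 21.2 kcal/mol.

The group sits on C1, at one end of C2-C1. The bond to look at next is C2-C1. How long is it at each saddle point? In the optimised structures, C2-C1 at the transition state of the 4-methylphenyl member, 2.51 Å, is longer than that bond at the transition state of the bromo member, 2.30 Å. The other new bond ends at C6, the atom next to the group. For this bond, C7-C6 at the transition state of the bromo member, 2.10 Å, is longer than that bond at the transition state of the 4-methylphenyl member, 1.98 Å.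

How far has each bond come within one member? Here the bond orders are of Wiberg's kind, in the IAO basis, at B3LYP-D3(BJ)/def2-SVP. Looking inside the first structure, C7-C6 is further along than C2-C1 at the transition state of the 4-methylphenyl member. For the second structure there are the two distances: C2-C1 at the transition state of the bromo member, 2.30 Å, is longer than C7-C6, 2.10 Å.

How much of the whole change in bond order has been made at this point? The mean share of their change in bond order that the two forming bonds have made at the transition state of the 4-methylphenyl member, 39%, and that at the transition state of the bromo member, 40%, are about the same. And how evenly do the two bonds change? The synchronicity at the transition state of the bromo member, 0.88, is larger than that at the transition state of the 4-methylphenyl member, 0.68. As for the position on the path, the transition state is early in both members.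

Where does the step end? Both products carry C2-C1 and C7-C6 as single bonds. In the calculation, the reaction energy in electronic energy between the separate, relaxed molecules of the two sides at ωB97M-V/def2-TZVP//B3LYP-D3(BJ)/def2-SVP in the gas phase for the bromo member, -31.9 kcal/mol, is lower than that for the 4-methylphenyl member, -29.1 kcal/mol.

One other pair of barriers stands beside the first. The computed comparison runs as follows: the barrier in electronic energy above the separated molecules at B3LYP-D3(BJ)/def2-SVP in the gas phase for the 4-methylphenyl member, 13.3 kcal/mol, is lower than that for the bromo member, 17.2 kcal/mol.

And the C2-C1 distance at the transition state: does it go along with the barrier in this pair?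

In this pair the lower barrier in electronic energy above the separated molecules at ωB97M-V/def2-TZVP//B3LYP-D3(BJ)/def2-SVP in the gas phase goes with the longer C2-C1 distance at the transition state.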